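`c1ccc([C:2]#[N+:8][CH2-:1])cc1.C[C:7]#[C:4]c1ccco1`

Notes for later, reading the two molecules atom by atom. One partner has a phenyl group on C2. C2 is triply bonded to N8, and N8 is singly bonded to the methylene carbon C1. N8 is drawn with a formal plus sign and C1 with a formal minus sign, so the chain of reacting atoms runs C2, N8, C1, with a phenyl group at one end and two hydrogens at the other. The other partner has a triple bond between C7 and C4. A methyl group sits on C7, and a furan ring sits on C4, attached through the ring carbon next to the oxygen. Neither C7 nor C4 carries a hydrogen.

As drawn: `c1ccc([C:2]#[N+:8][CH2-:1])cc1.C[C:7]#[C:4]c1ccco1>>C[C:7]1=[C:4](c2ccco2)[C:2](c2ccccc2)=[N:8][CH2:1]1`. As drawn, from left to right, this step is a 1,3-dipolar cycloaddition of a nitrile ylide to an alkyne.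

The drawing tells me what has to happen. Two bonds form: C2-C4 joins the phenyl-bearing carbon to the furan-bearing carbon, and C1-C7 joins the methylene carbon to the methyl-bearing carbon. The product is a five-membered ring holding one nitrogen. Its methyl, furan and phenyl groups stand on three neighbouring ring carbons, and the methylene carbon is the remaining ring carbon. In the drawn product, C4-C7 and C2-N8 are double bonds, and neither formal sign is left.

What is open is how high the barrier is and where the transition state lies. What follows is electronic energy at B3LYP-D3(BJ)/def2-SVP in the gas phase wherever nothing else is named, with each barrier counted from the complex of the two partners. The charges are IAO charges and the bond orders are of Wiberg's kind, in the IAO basis.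

The atoms to watch are the pairs C2 and C4, C1 and C7. At 25% of the stretch of the path in which the bonds change the electronic energy at B3LYP-D3(BJ)/def2-SVP in the gas phase is 12.9 kcal/mol above the complex of the two partners, with C2-C4 at 2.50 Å (bond order 0.16), C1-C7 at 2.49 Å (0.19).

Where does the transition state lie? The transition state comes at 27% of the stretch of the path in which the bonds change. Judged by how far the bond changes have come at the transition state, 19% on average (under 40% early, over 60% late), the transition state is early; the per cent of the stretch says where it lies on the way, which is another measure. How high is the barrier? In the calculation the step has a 13.0 kcal/mol barrier in electronic energy above the complex of the two partners at B3LYP-D3(BJ)/def2-SVP in the gas phase. Beside it stands a 14.1 kcal/mol barrier in electronic energy above the complex of the two partners at ωB97M-V/def2-TZVP//B3LYP-D3(BJ)/def2-SVP in the gas phase. The path runs in one stage.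

Now the same two pairs of atoms again, C2 with C4 and C1 with C7. At 49% of the stretch of the path in which the bonds change the electronic energy at B3LYP-D3(BJ)/def2-SVP in the gas phase is 4.7 kcal/mol above the complex of the two partners, with C2-C4 at 2.28 Å (bond order 0.43), C1-C7 at 2.11 Å (0.55).

The point at 49% of that stretch is not the path's end: its energy stands 86.9 kcal/mol above the minimum at the product end of the path. The step as a whole has a -82.2 kcal/mol reaction energy in electronic energy between the minima at the two ends of the path at B3LYP-D3(BJ)/def2-SVP in the gas phase.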